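Let us put the step on the board: `c1ccc(CC[C:4]#[CH:1])cc1.Cl[B:9](Cl)[Cl:6]>>Cl[B:9](Cl)/[CH:1]=[C:4](/CCc1ccccc1)[Cl:6]`. C1 is the end carbon of the triple bond and carries a hydrogen. C4 carries the chain of two methylene groups that leads to the phenyl ring. B9 carries three chlorines, Cl6 among them. On the right, B9 stands on C1, Cl6 stands on C4, and two chlorines remain on boron. C1-C4, triple on the left, is drawn double on the right. C1-B9 and C4-Cl6 are the two new bonds, and B9-Cl6 breaks. As drawn, from left to right, this step is a haloboration of an alkyne, boron and the halogen adding to one side over four centres.

The saddle point and the minima on both sides were optimised at B3LYP-D3(BJ)/def2-SVP, in gas phase, and every other level here is a single point on those structures. How high does the saddle point stand at the level of its own optimisation? And what barrier and reaction energy does each other level give for this step? Energies are given in electronic energy at B3LYP-D3(BJ)/def2-SVP in the gas phase, unless something else is named, and a barrier is counted from the separated molecules. The calculation finds a 3.7 kcal/mol barrier in electronic energy above the separated molecules at B3LYP-D3(BJ)/def2-SVP in the gas phase. For the reaction as a whole we have a reaction energy in electronic energy between the separate, relaxed molecules of the two sides at B3LYP-D3(BJ)/def2-SVP in the gas phase that comes to -25.5 kcal/mol.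

We begin the round of levels with B3LYP/6-31G(d). Here the saddle point comes out with a 12.0 kcal/mol barrier in electronic energy above the separated molecules at B3LYP/6-31G(d)//B3LYP-D3(BJ)/def2-SVP in the gas phase. The step as a whole has a reaction energy in electronic energy between the separate, relaxed molecules of the two sides at B3LYP/6-31G(d)//B3LYP-D3(BJ)/def2-SVP in the gas phase that comes to -19.4 kcal/mol. Set against B3LYP-D3(BJ)/def2-SVP, B3LYP/6-31G(d)//B3LYP-D3(BJ)/def2-SVP raises the barrier, counted from the separated molecules, by 8.3 kcal/mol, both in electronic energy in the gas phase.

Now we change functional and take PBE0-D3(BJ)/def2-SVP. Where does the saddle point stand, counted from each of the two possible starting points? We write down a 0.7 kcal/mol barrier in electronic energy above the separated molecules at PBE0-D3(BJ)/def2-SVP//B3LYP-D3(BJ)/def2-SVP in the gas phase, and beside it a 7.5 kcal/mol barrier in electronic energy above the complex of the two partners at PBE0-D3(BJ)/def2-SVP//B3LYP-D3(BJ)/def2-SVP in the gas phase. Keep basis-set superposition in mind: with a double-zeta basis, partners that sit close use each other's basis functions, so the complex and the saddle point both come out a few kcal/mol too low relative to the separated molecules. The step as a whole has a reaction energy in electronic energy between the separate, relaxed molecules of the two sides at PBE0-D3(BJ)/def2-SVP//B3LYP-D3(BJ)/def2-SVP in the gas phase that comes to -28.7 kcal/mol. Set against B3LYP-D3(BJ)/def2-SVP, PBE0-D3(BJ)/def2-SVP//B3LYP-D3(BJ)/def2-SVP lowers the barrier, counted from the separated molecules, by 3.0 kcal/mol, both in electronic energy in the gas phase.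

What happens when we change the basis set? The next level on the board is PBE0-D3(BJ)/def2-TZVP. The saddle point now carries a 4.8 kcal/mol barrier in electronic energy above the separated molecules at PBE0-D3(BJ)/def2-TZVP//B3LYP-D3(BJ)/def2-SVP in the gas phase. For the whole step there is a reaction energy in electronic energy between the separate, relaxed molecules of the two sides at PBE0-D3(BJ)/def2-TZVP//B3LYP-D3(BJ)/def2-SVP in the gas phase that comes to -26.2 kcal/mol. Set against B3LYP-D3(BJ)/def2-SVP, PBE0-D3(BJ)/def2-TZVP//B3LYP-D3(BJ)/def2-SVP raises the barrier, counted from the separated molecules, by 1.1 kcal/mol, both in electronic energy in the gas phase.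

One functional remains, in ωB97M-V/def2-TZVP. Here we note an 8.6 kcal/mol barrier in electronic energy above the separated molecules at ωB97M-V/def2-TZVP//B3LYP-D3(BJ)/def2-SVP in the gas phase. The step as a whole comes with a reaction energy in electronic energy between the separate, relaxed molecules of the two sides at ωB97M-V/def2-TZVP//B3LYP-D3(BJ)/def2-SVP in the gas phase that comes to -21.3 kcal/mol. Set against B3LYP-D3(BJ)/def2-SVP, ωB97M-V/def2-TZVP//B3LYP-D3(BJ)/def2-SVP raises the barrier, counted from the separated molecules, by 4.9 kcal/mol, both in electronic energy in the gas phase.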